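Count the bonds to be made and broken in `C[Si](C)(C)C[C:8]#[N+:7][N-:4][C:5](C)=[CH2:9]>>C[Si](C)(C)C[C:8]1=[N:7][N:4]=[C:5](C)[CH2:9]1`, and take nobody's word for the count. C8-C9 is the one new bond, and no bond breaks outright. Check that against the drawing. On the left, C8 carries the trimethylsilylmethyl group and is triply bonded to N7. N7 stands on N4, and N4 stands on C5, which carries a methyl group and a double bond to the methylene end C9. The formal charges are plus on N7 and minus on N4. The chain runs from C8 through N7, N4 and C5 to C9, and its two ends are the atoms that have to meet. On the right, the structure contains a five-membered ring with two adjacent nitrogens and no formal charge on any atom. The two sides contain the same atoms: nothing leaves and nothing arrives. Drawn bonds shift as well. C5-C9 drops to a single bond. N4-C5 rises to a double bond. C8-N7 goes from triple to double as drawn. As drawn, from left to right, this step is a 1,5-electrocyclisation of an N-vinyl nitrile imine.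

Distances and energies have to come from the calculation, and two conventions come ahead of any number. The level here is B3LYP-D3(BJ)/def2-SVP in the gas phase and the kind of energy electronic energy, save where another is named; a barrier is measured from the minimum at the reactant end of the path. By bond order is meant the Wiberg bond order in the IAO basis, by charge the IAO charge. Along the path the bonds change in one stage.

Start with the gap between C8 and C9. How wide is it? 3% of the way along the stretch of the path in which the bonds change the electronic energy at B3LYP-D3(BJ)/def2-SVP in the gas phase lies 13.0 kcal/mol above the minimum at the reactant end of the path; C8-C9 measures 2.68 Å (bond order 0.13).

Where does the transition state lie? 30% of the stretch of the path in which the bonds change lies before the transition state. How high is the barrier at that place? The path has a barrier above the minimum at the reactant end of the path, in electronic energy at B3LYP-D3(BJ)/def2-SVP in the gas phase that comes to 16.2 kcal/mol. Beside it stands a barrier above the minimum at the reactant end of the path, in electronic energy at ωB97M-V/def2-TZVP//B3LYP-D3(BJ)/def2-SVP in the gas phase that comes to 13.3 kcal/mol. How far has the bond change come at the transition state? Judged by how far the bond change has come at the transition state, 25% (under 40% early, over 60% late), the transition state is early; the per cent of the stretch says where it lies on the way, which is another measure.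

Where along the path does C8-C9 reach the middle of its change? C8-C9 is half changed at 49% of the stretch of the path in which the bonds change.

What does C8-C9 measure on the far side of the barrier? 75% of the way along the stretch of the path in which the bonds change the electronic energy at B3LYP-D3(BJ)/def2-SVP in the gas phase lies 5.3 kcal/mol below the minimum at the reactant end of the path; C8-C9 measures 1.91 Å (bond order 0.82). At 75% of that stretch the path is not yet at its end: the energy there lies 33.2 kcal/mol above the minimum at the product end of the path. The whole step comes with a -38.5 kcal/mol reaction energy between the minima at the two ends of the path, in electronic energy at B3LYP-D3(BJ)/def2-SVP in the gas phase. B3LYP-D3(BJ)/def2-SVP puts this step's reaction energy too high: on the same geometries ωB97M-V/def2-TZVP gives -48.7 kcal/mol.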